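Which bonds change in the step `CC(C)(C)[NH2+:9][BH3-:4].C[N:7]=[CH2:1]>>CC(C)(C)[NH:9][BH2:4].C[NH:7][CH3:1]`, and what barrier does the step carry?

The step drawn here, read from left to right, is a transfer of two hydrogens from an amine borane to an imine. A tert-butyl group sits on N9, which also carries H9 and is bonded to B4. B4 carries H4 and two further hydrogens. As drawn, N9 bears a formal positive charge and B4 a formal negative one. The imine has a methyl group on N7 and a methylene end at C1, and a double bond joins C1 to N7. Two bonds break: H9-N9 and B4-H4. Two bonds form: H9-N7 and H4-C1. H9 passes from N9 to N7, and H4 passes from B4 to C1. C1-N7 drops to a single bond, which gives dimethylamine. The borane partner ends as tert-butylaminoborane, with one hydrogen on N9, two on B4 and neither atom charged.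

Barriers are heights above the separated molecules; nothing was optimised in a solvent model: the gas-phase geometries are kept, and the energy in such a model is computed on them as they are; every barrier here is an electronic energy at B3LYP-D3(BJ)/def2-SVP. This step's barrier stands at 4.6 kcal/mol in the gas phase and at 9.0 kcal/mol in a conductor-like polarizable continuum model of toluene, a shift of +4.4 kcal/mol with the change of medium. Among the steps counted for the class, 117 in all, this change of medium moves the barrier by +5.2 kcal/mol in the median; +3.7 kcal/mol to +6.1 kcal/mol covers eight of ten steps; this step belongs to those counted and lies within that span. Where a further step of this class comes in, the class's rule gives that step's barrier in the conductor-like model of toluene as the one in the gas phase plus 5.2 kcal/mol, in most cases within 1.5 kcal/mol, the span's greatest distance from the median; the margin is as wide as the shift scatters in the class and says nothing of a model's accuracy. For the step at hand, 4.6 kcal/mol plus 5.2 kcal/mol gives 9.8 kcal/mol, beside 9.0 kcal/mol computed in the conductor-like model of toluene; the gap, 0.8 kcal/mol, lies inside the margin; without the 5.2 kcal/mol of the rule the gap is 4.4 kcal/mol.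

How often such an estimate holds was counted on some computed cases of the class; for further cases it may hold less often.

B3LYP-D3(BJ)/def2-SVP puts this step's gas-phase barrier too low: on the same geometries ωB97M-V/def2-TZVP gives 12.5 kcal/mol.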